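On seeing `S(CC(Nc1ccccc1F)=O)C(=S)N([C@H]1CCOC1=O)[C:6](=[O:9])[O:3][C:5](C)(C)[CH3:8]>>C[C:5](C)=[CH2:8].[OH:9][C:6](=[O:3])N(C(SCC(Nc1ccccc1F)=O)=S)[C@@H]1C(=O)OCC1`, the forecaster thought of strong charge separation at the transition state. As drawn, the step is a loss of isobutene from a tert-butyl carbamate. As drawn, C5-O3 and C8-H8 break and O9-H8 forms.

The forecaster pictured a tertiary carbocation paired with a carboxylate-like anion at the saddle point. The forecaster expected C5-O3 to stretch well before the proton moved. The three alkyl groups on C5 should stabilise the positive charge. The forecaster reasoned that the thiocarbonyl group and the lactone ring carbon would draw the nitrogen lone pair away from the carbamate carbonyl (mistakenly for the ring carbon, which is saturated and withdraws only inductively). That pull should make O9 somewhat less basic, but it should also make the departing carbamate a better anionic leaving group. The forecaster judged that heterolysis would dominate, so the net effect should be a modest lowering of the barrier against a simple tert-butyl ester or an ordinary carbamate. Charge separation in the gas phase should keep the barrier up. The forecaster argued that a loosening transition state would put the free energy barrier slightly under the enthalpy barrier. The forecaster expected C5-O3 to stretch far beyond a normal single bond, in keeping with ion-pair character. The forecaster expected C8-H8 to be moderately elongated, with the proton partly transferred toward O9.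

Energies and coordinates were taken from a neural network potential named OrbMol v2. The potential approximates ωB97M-V/def2-TZVPD. A small network trained on similar steps at the potential's target DFT level corrected the electronic energies. Throughout, barriers start from the minimum on the reactant side, in gas-phase free energy (298 K and 1 atm, Grimme's treatment of low modes). This step carries an 8.8 kcal/mol reaction energy between the path's two minima, where the products lie together as one complex. The calculation arrives at a barrier of 30.9 kcal/mol. The blind forecast of 33.0 kcal/mol for the barrier lies 2.1 kcal/mol over the calculated value. The barrier rests on one initial conformer.

Next come the bonds around the tert-butyl carbon. The carbon-oxygen bond that breaks measures a C5-O3 distance of 1.48 Å at the path's start. Beside it stands a C5-O3 distance of 2.43 Å at the saddle. The forecast of 2.30 Å for C5-O3 is 0.13 Å shorter than the calculated value.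

For the new bond to hydrogen, the computed structures have O9-H8 of length 1.47 Å at the saddle point and an O9-H8 distance of 0.98 Å at the path's end. Then there is the matter of how far each bond has changed, and Wiberg bond orders were computed with GFN2-xTB. The calculation assigns a C5-O3 bond order of 0.08 in the transition structure and an O9-H8 bond order of 0.23. Around the carbamate carbon the two bonds to oxygen show an O3-C6 bond order of 1.53 and a C6-O9 bond order of 1.38. The carbon skeleton of the departing alkene has a C5-C8 bond order of 1.38.

The remaining bond is C8-H8, which carries a C8-H8 bond order of 0.56. The methyl group of the reactant gives C8-H8 measuring 1.09 Å in the path's first minimum. Its counterpart is a C8-H8 distance of 1.23 Å at the transition state. The guess of 1.30 Å for C8-H8 is 0.07 Å longer than the calculated value. The thermal terms were taken from the potential without the correction.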